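`C[Si](C)(C)[C@:7]1(C)[CH:2]=[CH:6][O:5]1`

The bonds to account for are O5-C7, O5-C6, C2-C7 and C6-C2, and they stand in `C[Si](C)(C)[C@:7]1(C)[CH:2]=[CH:6][O:5]1>>C[Si](C)(C)/[C:7](C)=[CH:2]\[CH:6]=[O:5]`. As drawn, from left to right, this step is a four-electron ring opening of a 2H-oxete. The reactant is a neutral molecule with a four-membered ring made of O5, C6, C2 and C7. The one double bond of the ring joins C2 and C6. O5 is the only ring atom that is not carbon, and it is singly bonded to C6 on one side and to C7 on the other. C2 and C6 each carry one hydrogen and nothing else outside the ring. All the substitution is on C7, the saturated ring carbon: beside its ring bonds to O5 and C2, it bears a methyl group and a trimethylsilyl group, attached through silicon. C7 is a stereocentre, and the drawing gives it one defined configuration. The bonds from C7 to silicon and to the methyl carbon stand in both structures, and no hydrogen changes its carbon. The one bond that breaks is O5-C7, and with it the ring opens. O5-C6 rises to a double bond, C2-C7 rises to a double bond, and C6-C2 drops to a single bond. The product is an open chain with an aldehyde group at one end: C6 bears its hydrogen and the double bond to O5. C7 is now an alkene carbon and no longer a stereocentre. The drawing fixes the geometry of the new C2-C7 double bond, with the trimethylsilyl group on the same side as C6 and the methyl group on the opposite side. Both barriers count from the reactant at its lowest located minimum, at B3LYP-D3(BJ)/def2-SVP in the gas phase, with geometries and harmonic frequencies of that level; in this class one molecule passes through the saddle point. The energy that vibrations keep at absolute zero, the zero-point energy, differs between starting point and saddle point: that difference is added. 20.1 kcal/mol in electronic energy, 18.5 kcal/mol with zero-point energy: a correction of -1.6 kcal/mol. In the 212 reactions counted for this class the median correction is -1.8 kcal/mol, four in five from -2.0 kcal/mol to -1.3 kcal/mol. What to try on a further reaction of the class: take off 1.8 kcal/mol, allow a margin of 0.5 kcal/mol; at least four cases in five stayed inside that. What the median correction gives here, 18.3 kcal/mol, misses the computed 18.5 kcal/mol by 0.2 kcal/mol: inside the margin.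

How often such an estimate holds was counted on some computed cases of the class; for further cases it may hold less often.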